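Here is the step on the board: `COc1ccc(/[CH:7]=[CH:2]/[CH2:6][S:1][C:9]#[N:3])cc1>>COc1ccc([C@H:7]([CH:2]=[CH2:6])[N:3]=[C:9]=[S:1])cc1`. Take the left side and read it outward from the ring. A benzene ring carries a methoxy group, and para to that group the ring holds C7. C7 is one end of the double bond C7-C2, drawn trans. C2 is bonded to C6, a methylene group, and C6 holds S1. S1 is joined to C9, and C9 is tied to N3 by a triple bond, so the chain ends in a thiocyanate group. Now the right side, `[CH2:6]=[CH:2][C@H:7]([N:3]=[C:9]=[S:1])c1ccc(OC)cc1`. You find C7 bearing the ring, a hydrogen, N3 and a vinyl group made of C2 and C6. N3, C9 and S1 make up an isothiocyanate group.

What has to change? Compare the two sides atom by atom. N3-C7 is a new bond, and S1-C6 breaks. C2-C6 rises to a double bond, and C2-C7 drops to a single bond. C9-S1 rises to a double bond, and N3-C9 goes from a triple bond to a double bond. So one bond forms, one breaks and four change their order. At the transition state the reacting atoms S1, C9, N3, C7, C2 and C6 form a ring of six atoms.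

The step drawn here, read from left to right, is a [3,3]-sigmatropic rearrangement of an allylic cyanate or thiocyanate to an isocyanate or isothiocyanate.

What would you expect from these structures alone? Here is what a forecaster reasoned, with no number in hand. The forecaster reasoned that the six atoms would pass through a single cyclic transition state with no intermediate on the way. The forecaster argued that the methoxy group would act as a strong donor through the ring. It reasoned that C7 should take on partial positive character in the transition state, and that the ring should stabilise this incipient benzylic cation. The forecaster thought the thiocyanate link would stretch easily. The forecaster expected S1-C6 to loosen ahead of N3-C7 along the path. The forecaster judged that the product should gain from the isothiocyanate linkage and lose the conjugation of the alkene with the ring, with a net step downhill. The forecaster concluded that such a cation-stabilised shift should have its transition state near the middle of the path. The forecaster expected the donor aryl group to help the barrier, and it guessed a figure for that barrier.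

Now you can walk the path in the calculation. Unless something else is named, an energy here is an electronic energy at B3LYP-D3(BJ)/def2-SVP in the gas phase, and a barrier is counted from the minimum at the reactant end of the path. The bond orders are of Wiberg's kind, in the IAO basis and the charges are IAO charges.

Keep your eye on two bonds: the new one, N3-C7, and the one that breaks, S1-C6. At 2% of the stretch of the path in which the bonds change the electronic energy at B3LYP-D3(BJ)/def2-SVP in the gas phase is 5.1 kcal/mol above the minimum at the reactant end of the path, with N3-C7 at 2.82 Å (bond order 0.02), S1-C6 at 2.02 Å (0.81).

Where is the top of the climb? The transition state comes at 57% of the stretch of the path in which the bonds change. And what do the same two bonds look like at that point? At 57% of the stretch of the path in which the bonds change the electronic energy at B3LYP-D3(BJ)/def2-SVP in the gas phase is 16.7 kcal/mol above the minimum at the reactant end of the path, with N3-C7 at 2.11 Å (bond order 0.32), S1-C6 at 2.91 Å (0.17). At 57% of that stretch the path is not yet at its end: the energy there lies 21.9 kcal/mol above the minimum at the product end of the path. The calculation gives a reaction energy of -5.2 kcal/mol in electronic energy between the minima at the two ends of the path at B3LYP-D3(BJ)/def2-SVP in the gas phase.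

How high, then, is the barrier? The climb comes out as a 16.7 kcal/mol barrier in electronic energy above the minimum at the reactant end of the path at B3LYP-D3(BJ)/def2-SVP in the gas phase. Beside it stands a 25.1 kcal/mol barrier in electronic energy above the minimum at the reactant end of the path at ωB97M-V/def2-TZVP//B3LYP-D3(BJ)/def2-SVP in the gas phase. The blind forecast of 24.0 kcal/mol for the barrier in electronic energy above the minimum at the reactant end of the path at B3LYP-D3(BJ)/def2-SVP in the gas phase lies 7.3 kcal/mol over the calculated value.

Do the two bonds change together, or one after the other? S1-C6 is half changed at 28% of the stretch of the path in which the bonds change, and N3-C7 is half changed at 66% of that stretch. On the sequence of the two bonds, the blind forecast that S1-C6 would change before N3-C7 along the path holds: along the path N3-C7 lags behind S1-C6. As for the place of the saddle point on the path, the forecast that the transition state would be central holds: judged by how far the bond changes have come, the transition state is central. And how many stages does the path have? The forecast that the path would run in one stage holds: the path has a single stage.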